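Two substituents sit on the ring of `C[C@@H:4]1[CH:6]=[C:3](c2ccccn2)[CH2:8][C:2](=O)[O:9]1`: a methyl group on C4 and a pyridyl group on C3, the latter joined through the pyridine carbon next to the ring nitrogen. C4 also carries one hydrogen and is the stereocentre of the molecule; it is bonded to the ring oxygen O9 on one side and to C6 on the other. C6 carries one hydrogen and shares the ring double bond with C3. C8 is a methylene group that links C3 to C2. C2 is the carbonyl carbon of a cyclic ester, bonded to its exocyclic oxygen and to O9. The ring of the reactant has six atoms, five carbons and one oxygen.

The ring is cut at two places: C8-C2 breaks and C4-O9 breaks. C2 departs with both of its oxygens as carbon dioxide, `O=[C:2]=[O:9]`, in which O9-C2 rises to a double bond. The four carbons C8, C3, C6 and C4 remain as an open chain. Along this chain, C8-C3 rises to a double bond, C3-C6 drops to a single bond and C6-C4 rises to a double bond.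

The product is the diene `C/[CH:4]=[CH:6]\[C:3](c1ccccn1)=[CH2:8]`. C8 is its unsubstituted methylene end. The pyridyl group stays on C3, the inner carbon of the first double bond, and the pyridine ring is the same in reactant and product. The methyl group stays on C4, which now carries one hydrogen and is a carbon of the second double bond. As drawn, the methyl group on C4 and the carbon C3 on C6 stand on the same side of that double bond.

This reaction's class has a card, which rests on 55 reactions of our own computing; each is, as drawn, a retro-hetero-Diels-Alder loss of carbon dioxide from a 3,6-dihydro-2-pyranone to a diene, and has a path that joins its two ends; all of them are computed here along the path that forms the new stereogenic double bond in the (Z) form, and start from a 3,6-dihydro-2-pyranone with groups at position 6 and on the double bond. Energies are electronic energies at ωB97M-V/def2-TZVP//B3LYP-D3(BJ)/def2-SVP in the gas phase; a barrier counts from the minimum at the reactant end of the path. From 42.1 kcal/mol to 50.2 kcal/mol run the middle eight tenths of the card's barriers; the median of all is 46.4 kcal/mol. As an estimate for a member left out, the median of the others has a mean absolute error of 2.9 kcal/mol; for 31% of the members it lies within two kcal/mol. The card's estimate for this reaction, made without it, comes to 46.4 kcal/mol. Calculated, the barrier is 48.1 kcal/mol. Against the card's middle eight tenths this barrier lies inside the span. The estimate came out 1.7 kcal/mol too low, a miss smaller than the card's mean error of 2.9 kcal/mol. At the saddle point, C8-C2 measures 1.72 Å to 1.79 Å in eight of ten of the card's reactions, 1.76 Å by the card's estimate and 1.72 Å in the calculation; C4-O9 measures 2.19 Å to 2.29 Å in eight of ten of the card's reactions, 2.25 Å by the card's estimate and 2.30 Å in the calculation. By how far its bonds have changed, this is a central transition state.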